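The forecaster could see the structures and the bond that forms, and it could see no energy and no distance from the calculation: `c1[c:3]([N+]([O-])=O)[cH:5][cH:2]c(S[C@@H]2S[C@H]([C@@H](O)[C@@H](O)[C@H]2O)C)c1.[CH3:4]>>[C@@H]1([C@H]([C@H]([C@H](SC2C=C[C:3]([C@@H:5]([CH:2]=2)[CH3:4])[N+]([O-])=O)S[C@H]1C)O)O)O`. The step is an addition of a small carbon radical to a carbon of a six-membered aromatic ring.

In the substrate the benzene ring carries a sulfur on one carbon and a nitro group on C3. C5 is a ring carbon bearing hydrogen, between C3 and C2. The sulfur links the benzene ring to a six-membered ring of one sulfur and five carbons, with three hydroxyl groups and a methyl group. The methyl radical brings C4. C5-C4 forms, and C5-C3 and C2-C5 each drop to a single bond. In the product C5 bears C4 and hydrogen, and C3 carries the unpaired electron as drawn.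

What barrier should such a step have? The forecaster reasoned that the step would give up the intact ring. It expected the new carbon-carbon bond to pay for much of that loss. It reasoned that attack at C5 would put unpaired spin on C3, next to the nitro group. That group should spread the spin, and part of this gain should appear at the transition state. The forecaster thought that a mildly nucleophilic methyl radical would also profit from the pull of the nitro group at C5. The forecaster expected a low electronic barrier. It reasoned that joining two separate species would add a free-energy cost in lost translational and rotational entropy.

How long should the forming bond be? The forecaster expected an early transition state because it assumed a low barrier and a step that releases energy. The forming C5-C4 bond should remain long there, with only slight pyramidalization at C5 and the methyl group.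

For the energies now, the zero is the separate molecules, in gas-phase free energy (Grimme's treatment of low modes, 298 K, 1 atm). Behind the energies and coordinates stands a neural network potential named OrbMol v2. The calculation arrives at a 16.3 kcal/mol barrier. The blind guess of 15.0 kcal/mol for the barrier was 1.3 kcal/mol too low. The step as a whole comes out with a -6.1 kcal/mol reaction energy, between the separate, relaxed molecules of both sides. The barrier belongs to one initial conformer.

How do the ring bonds at C5 look? The ring shows C5-C3 of length 1.38 Å in the path's first minimum and a C2-C5 distance of 1.39 Å at the reactant end of the path. The same two bonds measure a C5-C3 distance of 1.40 Å at the saddle point and a C2-C5 distance of 1.41 Å at the transition state. The pair then shows a C5-C3 separation of 1.49 Å at the product end and a C2-C5 distance of 1.49 Å at the product end.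

Now the new bond itself. It measures a C5-C4 distance of 1.55 Å in the path's last minimum, and the forming contact shows C5-C4 of length 2.22 Å at the saddle point. The guess of 2.31 Å for C5-C4 came out 0.09 Å too long. The potential imitates ωB97M-V/def2-TZVPD. To agree with DFT on similar steps, the energy of the separated reactants was raised by four tenths of a kcal/mol.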